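I start at the reactant end, with the two molecules exactly as drawn. The reaction is `CC(=O)/[CH:3]=[N+:2](/C)[O-:8].COB(OC)[CH:5]=[CH2:7]>>COB(OC)[C@@H:5]1[C@@H:3](C(C)=O)[N:2](C)[O:8][CH2:7]1`.

I read the left-hand molecule of the pair with the nitrogen in it. C3 carries the acetyl group and a double bond to N2. N2 carries a methyl group and O8, with a formal positive charge on N2 and a formal negative charge on O8. Now the other molecule. C5 carries the dimethoxyboryl group and a double bond to C7, and C7 is a methylene end. Now the right-hand side. The drawn product holds a five-membered ring, running C3, N2, O8, C7, C5 and back to C3.

I count what has to change. Two bonds form: C3-C5 and O8-C7. C3-N2 drops to a single bond. C5-C7 drops to a single bond. Two new bonds mean two pairs of atoms to watch, and I hold on to both for the whole walk.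

The step drawn here, read from left to right, is a 1,3-dipolar cycloaddition of a nitrone to an alkene.

The transition state in this calculation is endo, with the dimethoxyboryl group as the reference, and s-trans at the carbonyl group on C3. Its reacting atoms form a ring of five atoms.

Numbers come next, and I fix their terms. What follows is electronic energy at B3LYP-D3(BJ)/def2-SVP in the gas phase, with each barrier counted from the complex of the two partners, wherever nothing else is named. Bond orders are Wiberg bond orders in the IAO basis and charges are IAO charges.

Near the start of the stretch, I look at C3-C5 and O8-C7. Once 3% of the stretch of the path in which the bonds change lies behind, the electronic energy at B3LYP-D3(BJ)/def2-SVP in the gas phase has come to 3.3 kcal/mol above the complex of the two partners; C3-C5 measures 2.78 Å (bond order 0.05), O8-C7 measures 2.48 Å (0.08). I note those two distances and walk on.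

Where does the transition state lie? The transition state is reached at 53% of the stretch of the path in which the bonds change. How high does it stand? The calculation gives a barrier of 13.0 kcal/mol above the complex of the two partners, in electronic energy at B3LYP-D3(BJ)/def2-SVP in the gas phase. Beside it stands a barrier of 14.7 kcal/mol above the complex of the two partners, in electronic energy at ωB97M-V/def2-TZVP//B3LYP-D3(BJ)/def2-SVP in the gas phase. Is this transition state early, central or late? At the transition state the two forming bonds stand, on average, at 42% of their change in bond order; under 40% counts as early and over 60% as late, so it is central; the per cent of the stretch measures something else, the place on the way. I take that and commit to it. Along the path the bonds change in one stage.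

Now I pass over the top to the other side of the barrier. I check C3-C5 and O8-C7 once more. Once 99% of the stretch of the path in which the bonds change lies behind, the electronic energy at B3LYP-D3(BJ)/def2-SVP in the gas phase has come to 10.6 kcal/mol below the complex of the two partners; C3-C5 measures 1.70 Å (bond order 0.85), O8-C7 measures 1.48 Å (0.91).

The point at 99% of that stretch is not the path's end: its energy stands 6.2 kcal/mol above the minimum at the product end of the path. The calculation finds a -16.8 kcal/mol reaction energy between the minima at the two ends of the path, in electronic energy at B3LYP-D3(BJ)/def2-SVP in the gas phase.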